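Question: for the shift of the cyano group from carbon to oxygen in `C=C(N)C(=O)CC#N`, what does a forecast made from the structures alone say about the transition state, and what does the calculation give?

The forecaster could see the two drawn structures, the list of bonds that change, and the level and medium that were asked for; it saw nothing of the calculated geometry and nothing of the energies. The labelled reaction is `C=C(N)[C:1](=[O:8])[CH2:2][C:6]#N>>C=C(N)[C:1]([O:8][C:6]#N)=[CH2:2]`. In the reactant the cyano carbon C6 is bonded to the methylene carbon C2, and C2 is bonded to the carbonyl carbon C1, which bears O8. In the product C6 is bonded to O8. So O8-C6 forms and C2-C6 breaks. C1-C2 rises to a double bond, and C1-O8 drops to a single bond. The four reacting atoms C1, C2, C6 and O8 make up a ring of four atoms at the transition state.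

The forecaster reasoned that a shift in a single step through so small a ring should be difficult, and that the barrier should therefore be high. It reasoned that the amino-substituted alkene on C1 would steady some separation of charge at the transition state, but it expected this help to be limited. The forecaster judged the exchange of bonds to be unfavourable, so it expected the product to lie above the reactant. The forecaster inferred a late transition state from that. It expected both changing bonds to be stretched there, and it expected the forming O8-C6 bond to be shorter than the breaking C2-C6 bond.

Now the calculation, geometry first. The saddle point shows 1.48 Å for O8-C6 and 1.88 Å for C2-C6 at the transition state. For what these lengths mean in bonding, a convention is needed: bond orders are Wiberg bond orders in the IAO basis and charges are IAO charges, at B3LYP-D3(BJ)/def2-SVP on the data set's geometries. The calculation gives a bond order of 0.80 for O8-C6 at the transition state and a bond order of 0.51 for C2-C6. On the share of each change: O8-C6 has made 69% of its change in bond order, and C2-C6 has made 51% of its change in bond order. The two bonds of the ring that are kept show a bond order of 1.30 for C1-C2 and a bond order of 1.24 for C1-O8. The charges come to 0.22 e on C6, -0.41 e on C2 and -0.28 e on O8.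

The next question is how high the saddle point stands. On the convention: unless something else is named, an energy here is an electronic energy at B3LYP-D3/TZVP in the gas phase, and a barrier is counted from the reactant as the data set optimised it on its own. The saddle point and the energies, at B3LYP-D3/TZVP, come from the RGD1 data set, which assigned the saddle point to this reaction with a trained classifier and reports no path followed from it at a DFT level; ours, on the data set's geometries, are the bond orders and charges, at B3LYP-D3(BJ)/def2-SVP. The calculation gives a barrier of 83.7 kcal/mol in electronic energy at B3LYP-D3/TZVP in the gas phase (above the reactant as the data set optimised it on its own). For the two sides set against each other it gives a reaction energy in electronic energy at B3LYP-D3/TZVP in the gas phase (between the molecules of the two sides, each as the data set optimised it on its own) that comes to 30.3 kcal/mol. For the way back it gives a reverse barrier in electronic energy at B3LYP-D3/TZVP in the gas phase (above the product as the data set optimised it on its own) that comes to 53.3 kcal/mol.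

The verdicts come item by item. On the position of the transition state: the blind forecast that the transition state would be late holds: this is a late transition state. On the forming bond: the blind forecast of 1.95 Å for O8-C6 at the transition state is 0.47 Å longer than the calculated value. On the breaking bond: the forecast of 2.10 Å for C2-C6 is 0.22 Å longer than the calculated value. On the barrier: the blind forecast of 44.0 kcal/mol for the barrier in electronic energy at B3LYP-D3/TZVP in the gas phase (above the reactant as the data set optimised it on its own) lies 39.7 kcal/mol under the calculated value.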